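`CC(C)c1cccc[c:5]1[O:3][C:8](C)=[S:6]`

Notes to self on what the barrier of one saddle point means. Ring carbon C5 carries O3, and the ring carbon next to C5 carries an isopropyl group. O3 bridges C5 to C8, and C8 holds a methyl group and a double bond to S6. The step as drawn: `CC(C)c1cccc[c:5]1[O:3][C:8](C)=[S:6]>>CC(C)c1cccc[c:5]1[S:6][C:8](C)=[O:3]`. The step drawn here, read from left to right, is a 1,3 shift of an aryl group from oxygen to sulfur in O-aryl thiono compounds.

Reading the two sides against each other: C5-S6 forms and C5-O3 breaks. O3-C8 rises to a double bond, and C8-S6 drops to a single bond. The methyl group stays on C8 and the isopropyl group stays on the ring, on both sides of the arrow. So the oxygen goes from bridge to doubly bonded end, and the sulfur goes the other way round.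

Open questions for this note: how high is the saddle point? From which point does the count begin? What happens to the figure when only the level of theory changes and the geometries stay? And where does the step land?

What follows is electronic energy at ωB97M-V/def2-TZVP on geometries from B3LYP-D3(BJ)/def2-SVP in the gas phase, with each barrier counted from the reactant at its lowest located minimum, wherever nothing else is named. The climb to the saddle point is a barrier that comes to 44.3 kcal/mol in electronic energy above the reactant at its lowest located minimum at ωB97M-V/def2-TZVP//B3LYP-D3(BJ)/def2-SVP in the gas phase.

Starting point next. One molecule goes in and one molecule comes out. The minimum at the reactant end of the path is a starting point of its own. The step has a barrier that comes to 44.3 kcal/mol in electronic energy above the minimum at the reactant end of the path at ωB97M-V/def2-TZVP//B3LYP-D3(BJ)/def2-SVP in the gas phase.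

Now keep the geometries and swap the level. The barrier in electronic energy above the reactant at its lowest located minimum in the gas phase, always with the saddle point and the minima on both sides as optimised at B3LYP-D3(BJ)/def2-SVP, comes to 41.6 kcal/mol at B3LYP-D3(BJ)/def2-SVP, 47.1 kcal/mol at M06-2X/def2-TZVP, 41.2 kcal/mol at PBE0-D3(BJ)/def2-TZVP, 46.5 kcal/mol at ωB97X-D/def2-SVP and 44.3 kcal/mol at ωB97M-V/def2-TZVP. Set against B3LYP-D3(BJ)/def2-SVP, M06-2X/def2-TZVP//B3LYP-D3(BJ)/def2-SVP raises the barrier, counted from the reactant at its lowest located minimum, by 5.5 kcal/mol; both barriers are in electronic energy in the gas phase. Second in line: set against B3LYP-D3(BJ)/def2-SVP, PBE0-D3(BJ)/def2-TZVP//B3LYP-D3(BJ)/def2-SVP moves the barrier, counted from the reactant at its lowest located minimum, by 0.4 kcal/mol: the two values count as about the same; both barriers are in electronic energy in the gas phase. Third in line: set against B3LYP-D3(BJ)/def2-SVP, ωB97X-D/def2-SVP//B3LYP-D3(BJ)/def2-SVP raises the barrier, counted from the reactant at its lowest located minimum, by 4.9 kcal/mol; both barriers are in electronic energy in the gas phase.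

Last, where the step leads. The product `C[C:8](=[O:3])[S:6][c:5]1ccccc1C(C)C` has S6 bridging C5 and C8, with O3 doubly bonded to C8. The step has a reaction energy that comes to -10.6 kcal/mol in electronic energy between the minima at the two ends of the path at B3LYP-D3(BJ)/def2-SVP in the gas phase. The path shows a reaction energy that comes to -11.3 kcal/mol in electronic energy between the minima at the two ends of the path at ωB97M-V/def2-TZVP//B3LYP-D3(BJ)/def2-SVP in the gas phase.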